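The forecaster saw the drawn structures, the bonds that change, the level and the medium, and it saw no number of the calculation. The reaction as drawn is `C=[N:8][C:7](=C)C.N/[CH:3]=[CH:4]/O>>C=[N:8][C@H:3](N)[C@@H:4](O)[C:7](=C)C`. Here, partner A is `C=[N:8][C:7](=C)C`, which bears C7 and N8, and partner B is `N/[CH:3]=[CH:4]/O`, which bears C3 and C4. In partner B the amino group stands on C3 and the hydroxyl group on C4, with a double bond between these two carbons. In partner A, C7 carries a methyl group and a methylene end, and N8 carries a methylene end through a double bond. Two bonds form, C7-C4 and N8-C3, while C7-N8 breaks and C4-C3 drops to a single bond. The atoms C7, N8, C3 and C4 make up a ring of four atoms at the transition state. Both methylene ends stay as drawn. In the drawn product, C3 bears the amino group and N8, and C4 bears the hydroxyl group and C7.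

The forecaster reasoned that a concerted addition across the alkene through a four-centre ring would be unfavourable, both in geometry and electronically. The forecaster argued that the substituents would soften this somewhat. It reasoned that the amino group would push electron density onto C4 and that the hydroxyl group would push density onto C3. Both alkene carbons should then be nucleophilic. The forecaster judged N8 the better electrophile and C7 a poor one, but it was mistaken about N8, which is the nucleophilic end of the imine. The forecaster reasoned that cleaving C7-N8 would be costly at a vinylic carbon with no leaving-group stabilisation. The forecaster expected the product to offer only limited relief from the exchange of a pi bond for sigma bonds. The forecaster concluded that these costs, less the softening, should fix its figure for the barrier above the complex.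

The forecaster expected two partial forming bonds of unequal length at the saddle point. The forecaster reasoned that N8-C3 should be the shorter of the two because the nucleophilic C3 should meet the supposedly electrophilic nitrogen first. C7 should engage later. The forecaster pictured the reorganisation of the bonds as neither early nor late but roughly midway.

For the energies, barriers are counted from the complex of the two partners; unless something else is named they are given in electronic energy, in the gas phase, at ωB97M-V/def2-TZVP//B3LYP-D3(BJ)/def2-SVP. The optimised saddle point has a single imaginary frequency of 362i cm-1, and the path runs in one stage. For the climb over this four-membered arrangement, with the saddle point and the minima on both sides kept as optimised at B3LYP-D3(BJ)/def2-SVP, the barrier in electronic energy above the complex of the two partners in the gas phase comes to 46.4 kcal/mol at B3LYP-D3(BJ)/def2-SVP, 51.1 kcal/mol at M06-2X/def2-TZVP and 49.2 kcal/mol at ωB97M-V/def2-TZVP. The blind forecast of 42.0 kcal/mol for the barrier in electronic energy above the complex of the two partners at ωB97M-V/def2-TZVP//B3LYP-D3(BJ)/def2-SVP in the gas phase lies 7.2 kcal/mol under the calculated value. The step ends with a -18.4 kcal/mol reaction energy in electronic energy between the minima at the two ends of the path at ωB97M-V/def2-TZVP//B3LYP-D3(BJ)/def2-SVP in the gas phase.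

The geometry of the ring comes next. The optimised structure has a C7-C4 distance of 1.68 Å at the transition state. The forecast of 2.15 Å for C7-C4 is 0.47 Å longer than the calculated value. On the other side of the ring, the calculation gives an N8-C3 distance of 1.87 Å. The forecast of 2.05 Å for N8-C3 is 0.18 Å longer than the calculated value. The guess that N8-C3 would be the shorter forming bond does not hold. Partner A's own ring bond has a C7-N8 distance of 1.41 Å at the reactant end of the path and a C7-N8 distance of 1.51 Å at the transition state. The motion across the barrier can be read from the imaginary mode: of the stretching of the three forming and breaking bonds in the imaginary mode, N8-C3 makes up 91%.

Deforming the two molecules has its price: the electronic distortion energy of partner B at B3LYP-D3(BJ)/def2-SVP in the gas phase, 28.7 kcal/mol, is smaller than that of partner A, 34.8 kcal/mol. Against that stands an electronic interaction energy of -24.6 kcal/mol between the two distorted partners at the transition state at B3LYP-D3(BJ)/def2-SVP in the gas phase.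

The frontier orbitals of the two molecules set the HOMO of partner B at -5.0 eV at B3LYP-D3(BJ)/def2-SVP opposite the LUMO of partner A at -0.9 eV at B3LYP-D3(BJ)/def2-SVP. The gap from the HOMO of partner B to the LUMO of partner A at B3LYP-D3(BJ)/def2-SVP, 4.1 eV, is smaller than the gap from the HOMO of partner A to the LUMO of partner B at B3LYP-D3(BJ)/def2-SVP, 7.7 eV.

The electron count and the bonding come last, and the bond orders are of Wiberg's kind, in the IAO basis and the charges are IAO charges, at B3LYP-D3(BJ)/def2-SVP. As for the flow of charge, partner B has given up 0.26 e of charge at the transition state, and partner A has taken up 0.26 e of charge at the transition state. Among the ring atoms, the calculation has -0.10 e on C3 at the reactant end of the path and 0.09 e on C3 at the transition state. The three bonds of the ring exchange carry a bond order of 0.75 for C7-C4, a bond order of 0.50 for N8-C3 and a bond order of 0.88 for C7-N8. Measured against the whole path, C7-C4 stands at 76% of its change in bond order, N8-C3 stands at 51% of its change in bond order and C7-N8 stands at 18% of its change in bond order. The guess that C7 would engage later does not hold, as C7-C4 is ahead of N8-C3. On average the three forming and breaking bonds stand at 48% of their change in bond order. The blind forecast that the transition state would be central holds: this is a central transition state.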